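The forecaster saw the two structures, the list of bonds that change and the setting of the calculation, and it saw no number. The energy of every point on the path, the length of every bond at the saddle point and the distribution of charge all lay out of its sight. The reaction as drawn is `C=[C:1]=[N:8][CH2:5]C.O=[C:3]=[O:7]>>C=[C:1]([C:3](=O)[OH:7])/[N:8]=[CH:5]\C`. Here partner A is `C=[C:1]=[N:8][CH2:5]C`, which bears C1, H5, C5 and N8, and partner B is `O=[C:3]=[O:7]`, which bears C3 and O7.

The structures themselves can be read plainly. C1 is doubly bonded to a terminal methylene carbon and to N8, and N8 carries an ethyl group through C5. H5 is one of the two hydrogens on C5. On the product side C3 is bonded to C1 as the carbon of a carboxylic acid group, the former H5 is bonded to O7, and N8 is doubly bonded to C5. Two bonds form, C3-C1 and O7-H5, and one breaks, C5-H5. C1-N8 drops to a single bond, C5-N8 rises to a double bond and C3-O7 drops to a single bond. The atoms C1, N8, C5, H5, O7 and C3 make up a ring of six atoms at the transition state. The methylene group on C1 and the methyl group on C5 stand on no list of changing bonds.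

The forecaster reasoned that this step is a concerted group transfer of the ene type. It pictured partner A as the ene component and partner B as the enophile. It judged partner B a poor enophile, with C3 only weakly electrophilic toward C1. It mistook C5-H5 for an ordinary unactivated bond, helped only by the lone pair on N8, when that bond is in fact aza-allylic, next to the C1-N8 double bond. The forecaster concluded that these two weaknesses, as it saw them, should fix the height of the barrier. It reasoned that C3-C1 would stay long at the saddle point because that bond should lag behind the hydrogen motion. It expected the hydrogen to be roughly midway in its transfer, with C5-H5 stretched accordingly. The forecaster reasoned that a long C3-C1 bond beside a hydrogen in mid-transfer would place the transition state centrally.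

In the calculation the path runs in one stage. How long are the changing bonds at the saddle point? For the carbon-carbon bond the optimised structure has C3-C1 at 1.88 Å at the transition state, and the same bond ends with C3-C1 at 1.52 Å at the product end of the path. The blind forecast of 2.05 Å for C3-C1 at the transition state is 0.17 Å longer than the calculated value. The bond that gives up the hydrogen starts from C5-H5 at 1.10 Å at the reactant end of the path and stands at C5-H5 at 1.28 Å at the transition state. The forecast of 1.35 Å for C5-H5 is 0.07 Å longer than the calculated value and counts as a hit. The bond that receives the hydrogen has O7-H5 at 1.36 Å and ends with O7-H5 at 0.98 Å at the product end of the path.

How far has each bond come? For this question, by bond order is meant the Wiberg bond order in the IAO basis, by charge the IAO charge. The three bonds of the transfer carry a C3-C1 bond order of 0.49 at the transition state, an O7-H5 bond order of 0.33 and a C5-H5 bond order of 0.49. The three ring bonds that shift in order stand at a C1-N8 bond order of 1.51, a C5-N8 bond order of 1.29 and a C3-O7 bond order of 1.51. Measured against the end of the path, C3-C1 has covered 52% of the way to its product bond order; O7-H5 has covered 43% of the way to its product bond order; C5-H5 has covered 48% of the way to its product bond order. By this measure the guess that C3-C1 would lag behind the hydrogen motion does not hold. On average the three forming and breaking bonds stand at 47% of their change in bond order. The blind forecast that the transition state would be central holds: the saddle point is central.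

Energy comes next: energies are given in electronic energy at B3LYP-D3(BJ)/def2-SVP in the gas phase, unless something else is named, and a barrier is counted from the complex of the two partners. What do the frontier orbitals of the two molecules look like? Partner A has the HOMO of partner A at -6.0 eV and the LUMO of partner A at 0.1 eV. Partner B has the HOMO of partner B at -10.2 eV and the LUMO of partner B at 0.8 eV. Set crosswise, the gap from the HOMO of partner B to the LUMO of partner A, 10.3 eV, is larger than the gap from the HOMO of partner A to the LUMO of partner B, 6.9 eV. Across the two molecules, partner A has given up 0.23 e of charge at the transition state, and partner B has taken up 0.23 e of charge at the transition state. On the travelling hydrogen the charge goes from H5 with a charge of 0.15 e at the reactant end of the path to H5 with a charge of 0.27 e at the transition state.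

On the cost of deforming the two molecules, the electronic distortion energy of partner A at B3LYP-D3(BJ)/def2-SVP in the gas phase, 44.7 kcal/mol, is larger than that of partner B, 31.7 kcal/mol. Against this cost stands an electronic interaction energy of -24.4 kcal/mol between the two distorted partners at the transition state at B3LYP-D3(BJ)/def2-SVP in the gas phase. The overall change along the path is a 0.5 kcal/mol reaction energy in electronic energy between the minima at the two ends of the path at B3LYP-D3(BJ)/def2-SVP in the gas phase. How high is the climb? It comes out as a 56.3 kcal/mol barrier in electronic energy above the complex of the two partners at B3LYP-D3(BJ)/def2-SVP in the gas phase. The blind forecast of 36.0 kcal/mol for the barrier in electronic energy above the complex of the two partners at B3LYP-D3(BJ)/def2-SVP in the gas phase lies 20.3 kcal/mol under the calculated value. This step's barrier is better taken from ωB97M-V/def2-TZVP, which on the same geometries gives 64.2 kcal/mol.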